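Bonds to make and break, read off `CN=[C:3]=[N:4]c1ccccc1Cl.C[C:8](=[O:2])[OH:1]>>C/N=[C:3](/[NH:4]c1ccccc1Cl)[O:2][C:8](C)=[O:1]`: N4-H1 and C3-O2 are the two new bonds, and O1-H1 is the one that is lost.

The step drawn here, read from left to right, is an addition of a carboxylic acid to a carbodiimide over a ring of six, giving the O-acylisourea.

Left side, two molecules. One is the carbodiimide `CN=[C:3]=[N:4]c1ccccc1Cl`: C3 is its central carbon, N4 is the nitrogen carrying the aryl group, and the unlabelled nitrogen carries a methyl group. That aryl group is a benzene ring with a chlorine ortho to the ring carbon bonded to N4. The partner is acetic acid `C[C:8](=[O:2])[OH:1]`: C8 is the carboxyl carbon, O2 the carbonyl oxygen, O1 the hydroxyl oxygen, and H1 the hydrogen on O1.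

Right side, one molecule: `C/N=[C:3](/[NH:4]c1ccccc1Cl)[O:2][C:8](C)=[O:1]`. The ring of the class name runs through H1, O1, C8, O2, C3 and N4. On the way across, N4-C3 drops to a single bond. O2-C8 drops to a single bond as well. C8-O1 rises to a double bond. The two oxygens trade roles: O2, the carbonyl oxygen of the acid, is the one that ends up bonded to C3, and O1, the hydroxyl oxygen of the acid, is the carbonyl oxygen on the right. C8 and its methyl group make up an acetyl group on O2. N4 on the right bears the aryl group and H1. No atom carries a formal charge on either side.

In this class two molecules become one; the two reaction energies told here are taken between the separate, relaxed molecules of the two sides, as the product side's energy less the reactant side's; geometries, harmonic frequencies and energies are all computed at B3LYP-D3(BJ)/def2-SVP in the gas phase. This step's reaction energy is -19.4 kcal/mol in electronic energy and -16.8 kcal/mol with zero-point energy: a correction of +2.6 kcal/mol. Every vibration keeps some energy even at absolute zero, its zero-point energy; one molecule made from two has more vibrations than the two had together. Across all classes, over 22,029 computed steps in which two molecules become one (none larger than 28 non-hydrogen atoms), the middle one of the corrections is +4.5 kcal/mol; four in five stay between +3.4 kcal/mol and +5.6 kcal/mol; without a class to go by, the estimate is the electronic reaction energy plus 4.5 kcal/mol, give or take 1.1 kcal/mol. That count is mostly of cycloadditions, though, and a whole class of any kind can lie outside its margin. Narrowed to this class (49 counted steps) the median correction is +2.6 kcal/mol and four in five fall between +2.4 kcal/mol and +2.9 kcal/mol; this step's own correction lies inside that range. For a further step of the class: add 2.6 kcal/mol to its electronic reaction energy to obtain the one with zero-point energy; margin 0.3 kcal/mol, as far as that range reaches from the median; what the margin covers is the correction's spread, not the error of a reaction energy. Here the rule by the count of molecules yields -14.9 kcal/mol and the calculation -16.8 kcal/mol: a gap of 1.9 kcal/mol, outside that rule's margin of 1.1 kcal/mol. With the class's median, -19.4 kcal/mol plus 2.6 kcal/mol, the estimate for this step, -16.8 kcal/mol, meets the computed value to the tenth; on this step the class's rule is the closer of the two.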